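How high is the barrier for `C[S@@:5](=[O:7])[C:1](C)(C)[CH2:4]CC(F)(F)F>>C[S:5][OH:7].C[C:1](C)=[CH:4]CC(F)(F)F`, and what does its transition state look like?

On seeing these structures, the forecaster pictured O7 reaching over to pull H4 off C4 as C1-S5 breaks. The step drawn here, read from left to right, is a sulfoxide syn elimination.

Let us read the drawing slowly. On the left, C1 carries two methyl groups as well as S5 and C4, and C4 carries a trifluoroethyl group. On the right, C1 and C4 share a double bond, while S5 keeps its methyl group and O7, and the former H4 now sits on O7. So there are five bonds to watch: H4-O7 forms, H4-C4 and C1-S5 break, C4-C1 rises to a double bond, and S5-O7 drops to a single bond.

The forecaster reasoned that the two methyl groups on C1 should weaken C1-S5 and let it stretch early and far. It reasoned that positive character on C1 should also draw support from those methyl groups and bring the barrier down. It argued that the trifluoromethyl group should make H4 somewhat more acidic and help its transfer to O7. The forecaster concluded that both effects should lower the barrier. It expected a well extended carbon-sulfur bond at the transition state and a partly formed bond from H4 to O7. It judged that the transition state should sit in the middle of the path, looking neither like the reactant nor like the products.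

Now we can turn to the calculation, beginning with the height of the pass. Here the level is ωB97M-V/def2-TZVP//B3LYP-D3(BJ)/def2-SVP in the gas phase, energies are told in free energy (low modes after Grimme, 1 M) and a barrier is measured from the minimum at the reactant end of the path, save where something else is named. The calculation finds a 28.0 kcal/mol barrier above the minimum at the reactant end of the path, in free energy (low modes after Grimme, 1 M) at ωB97M-V/def2-TZVP//B3LYP-D3(BJ)/def2-SVP in the gas phase. The blind forecast of 27.0 kcal/mol for the barrier in free energy (low modes after Grimme, 1 M) above the minimum at the reactant end of the path at ωB97M-V/def2-TZVP//B3LYP-D3(BJ)/def2-SVP in the gas phase proved 1.0 kcal/mol too low, which counts as a hit. For the overall balance of the step, the computed value is a reaction energy that comes to 4.4 kcal/mol between the minima at the two ends of the path, in free energy (low modes after Grimme, 1 M) at ωB97M-V/def2-TZVP//B3LYP-D3(BJ)/def2-SVP in the gas phase.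

Next, take the carbon-sulfur bond. The path opens with a C1-S5 distance of 1.91 Å at the reactant end of the path and arrives at a C1-S5 distance of 2.50 Å at the transition state. The forecast of 2.35 Å for C1-S5 proved 0.15 Å too short, which counts as a hit.

The hydrogen comes next, and it has two partners to follow. Its bond to carbon goes from an H4-C4 distance of 1.10 Å at the reactant end of the path to an H4-C4 distance of 1.31 Å at the transition state. Its bond to oxygen shows an H4-O7 distance of 0.98 Å at the product end of the path and an H4-O7 distance of 1.29 Å at the transition state. The forecast of 1.35 Å for H4-O7 proved 0.06 Å too long, which counts as a hit.

That leaves the look of the transition state as a whole. Bond orders are Wiberg bond orders in the IAO basis and charges are IAO charges, at B3LYP-D3(BJ)/def2-SVP. The optimised structure has a bond order of 0.40 for H4-O7 at the transition state and a bond order of 1.30 for C4-C1. Turning to the two bonds that break, the bond order of H4-C4 at the transition state, 0.49, is larger than that of C1-S5, 0.36. For the hydrogen, H4-O7 has covered 47% of the way to its product bond order at the transition state, and H4-C4 has covered 49% of the way to its product bond order. Along the path H4-C4 and H4-O7 change together. On the carbon-sulfur side, C1-S5 has covered 55% of the way to its product bond order at the transition state. Along the path the bonds change in one stage. On average the three forming and breaking bonds stand at 50% of their change in bond order at the transition state. The blind forecast that the transition state would be central holds: the saddle point is central.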